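A student asks: when `C#[N+][CH2-]` meets `C=CC1CCC1`, which end of the first molecule bonds to which alkene carbon, and what barrier does each choice have?

Let us take it slowly and begin with the drawings. In `[CH:1]#[N+:9][CH2-:3]` three atoms stand in a row. C1 carries one hydrogen and is triply bonded to N9, N9 bears the formal positive charge, and C3 is a methylene end with the formal negative charge. In `C1CC([CH:6]=[CH2:8])C1` the double bond joins C6 and C8. C6 carries one hydrogen and the cyclobutyl group, and C8 is a terminal methylene carbon with no group on it.

Each end of the first molecule has to bond to an alkene carbon, and there are two ways to pair them. Two bonds form on either path, the C1-N9 triple bond drops to a double bond, and the C6-C8 double bond drops to a single bond. Path 2 is `[CH:1]#[N+:9][CH2-:3].C1CC([CH:6]=[CH2:8])C1>>C1CC([C@H:6]2[CH:1]=[N:9][CH2:3][CH2:8]2)C1`: C1-C6 forms, C3-C8 forms, and the ring closes to `C1=NCC[C@H]1C1CCC1`. Path 1 is `[CH:1]#[N+:9][CH2-:3].C1CC([CH:6]=[CH2:8])C1>>C1CC([C@H:6]2[CH2:3][N:9]=[CH:1][CH2:8]2)C1`: C1-C8 forms, C3-C6 forms, and the ring closes to `[CH:1]1=[N:9][CH2:3][C@H:6](C2CCC2)[CH2:8]1`. The cyclobutyl group lands next to C1 on path 2 and next to C3 on path 1.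

What might one expect from the structures alone? The forecaster reasoned that C3 would be the nucleophilic end and that C1 would be the electrophilic end, which is probably mistaken, as the nucleophilic end of a simple nitrile ylide is usually the nitrile carbon, here C1. It reasoned that C8 would be the better acceptor and the more exposed carbon, though the first of these is probably mistaken too, as an alkyl group makes the terminal carbon the more electron-rich one. The forecaster expected that path 2 would match the supposed polarization by pairing C3 with C8. That path should also put the cyclobutyl group beside the slim C1 end. Path 1 would reverse both pairings and, on the forecaster's premises, should be a mismatch. The forecaster expected that path 2 would have the lower barrier.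

The level is ωB97M-V/def2-TZVP//B3LYP-D3(BJ)/def2-SVP in the gas phase, the energies are given in electronic energy and a barrier is counted from the separated molecules, unless something else is named. On the two barriers, the blind forecast that path 2 would have the lower barrier does not hold: the barrier in electronic energy above the separated molecules at ωB97M-V/def2-TZVP//B3LYP-D3(BJ)/def2-SVP in the gas phase on path 2, 7.0 kcal/mol, and that on path 1, 7.8 kcal/mol, are about the same. Set side by side, the barrier in electronic energy above the separated molecules at ωB97M-V/def2-TZVP//B3LYP-D3(BJ)/def2-SVP in the gas phase of path 1 and that of path 2 lie 0.8 kcal/mol apart, which counts as about the same. Path 2 and path 1 lie too close to name a winner.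

Now to the transition states, and to the two new bonds on each path. Bond orders are Wiberg bond orders in the IAO basis and charges are IAO charges, at B3LYP-D3(BJ)/def2-SVP. On path 2 the saddle point has lengths of 2.43 Å for C1-C6 and 2.44 Å for C3-C8 at the transition state of path 2, and at the transition state of path 2, C3-C8 and C1-C6 are about equally far along. Path 1 brings its own pair of distances: C3-C6 at the transition state of path 1, 2.49 Å, is longer than C1-C8, 2.40 Å. For the bonds of this path, at the transition state of path 1, C1-C8 and C3-C6 are about equally far along. As for the position of the saddle points along the way, the transition state is early in both paths.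

Then the charges, beginning with the two ends of the first molecule: the two paths are about the same in the charge on C1 and the charge on C3, all at the transition state. The alkene carbons are the place to look next. On path 2 the saddle point has C6 with a charge of -0.13 e at the transition state of path 2 and C8 with a charge of -0.33 e. On path 1 it has C6 with a charge of -0.17 e at the transition state of path 1 and C8 with a charge of -0.29 e.

Now the two products. The reaction energy in electronic energy between the separate, relaxed molecules of the two sides at ωB97M-V/def2-TZVP//B3LYP-D3(BJ)/def2-SVP in the gas phase on path 2, -76.3 kcal/mol, and that on path 1, -76.9 kcal/mol, are about the same. The barriers can also be read a second way: the barrier in electronic energy above the separated molecules at B3LYP-D3(BJ)/def2-SVP in the gas phase on path 2, 4.5 kcal/mol, and that on path 1, 5.0 kcal/mol, are about the same.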